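Faced with the reaction `Cn1c(=O)n(c(=O)c(N(C)C=O)c1N([C:6](=[O:8])[O:4][C:3](C)([CH3:9])C)C)C>>O=c1n(c(N([C:6](=[O:4])[OH:8])C)c(N(C=O)C)c(=O)n1C)C.[CH2:9]=[C:3](C)C`, the forecaster thought of the carbonyl oxygen O8 as an internal base. The reaction is a loss of isobutene from a tert-butyl carbamate. It reasoned that O8 would take H9 from the methyl carbon C9 while the O4-C3 bond broke. The forecaster judged the tertiary centre C3 to be decisive. It reasoned that this centre would stabilise positive charge well and that the transition state should be strongly polarised. The forecaster expected cleavage of O4-C3 to run ahead of proton transfer. It expected a greatly stretched O4-C3 bond at the saddle point. It also expected a fairly long forming O8-H9 bond, with H9 perhaps closer to C9 than to O8.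

The forecaster reasoned that the nitrogen on C6 would donate into the carbonyl and make O8 a fairly good base. It thought that the ring on that nitrogen would draw away its lone pair. The forecaster argued that this should weaken the donation to O8 and should make the departing carbamate a better leaving group. It expected the net effect to be small and slightly favourable. The forecaster reasoned that nothing in the gas phase would stabilise the charge separation and that this should raise the barrier. It thought that the transition state would freeze few motions. The forecaster judged that the loosening of the breaking bond should roughly offset this. It expected the free energy correction to be small and slightly lowering.

Energies and structures were computed with the neural network potential OrbMol v2. The potential was trained to match ωB97M-V with def2-TZVPD. The electronic energies were corrected by a small network trained on related steps at the potential's target DFT level. The scale is gas-phase free energy (Grimme's treatment of low modes, 1 atm and 298 K), from the path's first minimum.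

How high does the step stand? The step comes out with a 34.2 kcal/mol barrier, and the blind forecast of 36.0 kcal/mol for the barrier turned out 1.8 kcal/mol too high. The balance between the two sides of the step is a reaction energy that comes to 9.2 kcal/mol, from the first minimum to the last, the products lying together as one complex. One initial conformer stands behind the barrier.

Next come the bonds around C3. The reactant has O4-C3 measuring 1.47 Å at the start of the path. The saddle point shows O4-C3 measuring 2.27 Å in the transition structure, and the forecast of 2.35 Å for O4-C3 proved 0.08 Å too long. Wiberg bond orders were taken from GFN2-xTB. The same saddle point gives O4-C3 with a bond order of 0.16 in the transition state beside C3-C9 with a bond order of 1.36. At the carbonyl carbon C6 the two contacts to oxygen appear as C6-O8 with a bond order of 1.38 and C6-O4 with a bond order of 1.44.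

Hydrogen H9 remains to be placed. In the reactant H9 is bonded to C9, with C9-H9 of length 1.09 Å at the start of the path. At the transition state the computation yields C9-H9 at 1.23 Å in the transition state and C9-H9 with a bond order of 0.57. On the oxygen side the saddle point holds O8-H9 with a bond order of 0.24. In the product the former H9 is bonded to O8, with O8-H9 measuring 0.98 Å at the path's product end. The transition state itself has O8-H9 measuring 1.45 Å at the saddle, and the guess of 1.35 Å for O8-H9 came out 0.10 Å too short. Thermal terms were taken from the uncorrected potential.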